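`COc1cccc([C:5]#[C:4][CH2:8][N+:6](C)(C)[O-:1])c1>>COc1cccc([C:5](=[C:4]=[CH2:8])[O:1][N:6](C)C)c1`

`C[N+:6](C)([O-:1])[CH2:8][C:4]#[C:5]c1ccc(C#N)cc1>>C[N:6](C)[O:1][C:5](c1ccc(C#N)cc1)=[C:4]=[CH2:8]`

Read from left to right, both reactions drawn here are of one class: each is a [2,3] shift of propargylamine N-oxides to O-allenyl hydroxylamines.

What stays the same in both reactions is the reacting chain of O1, N6, C8, C4 and C5. In the reactants of the 3-methoxyphenyl member and the 4-cyanophenyl member alike, the methylene carbon C8 joins the nitrogen N6 to the alkyne carbon C4, and C4 is triple-bonded to C5. N6 carries two methyl groups and the oxygen O1; as drawn, N6 bears a formal positive charge and O1 a formal negative charge, which makes each reactant an amine oxide. In both reactions C5-O1 forms and C8-N6 breaks, while O1 stays bonded to N6. C5-C4 is a triple bond in the reactant and a double bond in the product, and C4-C8 is a single bond in the reactant and a double bond in the product. The one group that is changed is the aryl group on C5, the atom that takes on the new bond to O1, so this group sits directly on a reacting atom. The 3-methoxyphenyl member has its methoxy group meta to the ring carbon attached to C5, and the 4-cyanophenyl member has its cyano group para to that ring carbon. Each product is an uncharged allene running from C5 through C4 to the methylene end C8. Its C5 bears the aryl group and O1, and O1 is bonded to N6, which keeps its two methyl groups.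

A gap is called only where it is larger than 1.0 kcal/mol; the two barriers have the same kind of zero: the reactant at its lowest located minimum; both media use one set of geometries, optimised in the gas phase; electronic energy and the level B3LYP-D3(BJ)/def2-SVP apply to every barrier here.

For the 3-methoxyphenyl member the barrier in the gas phase is 12.8 kcal/mol, for the 4-cyanophenyl member it is 11.2 kcal/mol, a gap of 1.6 kcal/mol with the 4-cyanophenyl member as the lower.

The barriers in a conductor-like polarizable continuum model of acetonitrile are 17.0 kcal/mol for the 3-methoxyphenyl member and 15.6 kcal/mol for the 4-cyanophenyl member: the two lie 1.4 kcal/mol apart, and the 4-cyanophenyl member has the lower barrier.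

Going from the gas phase to the conductor-like model of acetonitrile, the barrier of the 3-methoxyphenyl member moves by +4.2 kcal/mol, that of the 4-cyanophenyl member by +4.4 kcal/mol; the 4-cyanophenyl member's barrier less the 3-methoxyphenyl member's makes a gap of -1.6 kcal/mol before the change and of -1.4 kcal/mol after, a move of 0.2 kcal/mol.

Across 46 counted pairs of 36 reactions in this class, barriers move by 2.7 kcal/mol in the median, gaps by 0.4 kcal/mol, each taken without its sign; in eight of ten pairs the gap moves by 0.7 kcal/mol at most; of the 18 pairs with a called gap in the gas phase the order is the same in the conductor-like model of acetonitrile for 14, the other way round for none and too close to call for 4; the class's count takes in this pair too.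

Where a further pair of the class comes in, the estimate of the gap in the conductor-like model of acetonitrile is the gap in the gas phase, to within 0.7 kcal/mol in eight cases of ten; a barrier by itself moves by 2.7 kcal/mol in the median, at least twice as far as a gap (0.4 kcal/mol); these numbers are on the change of medium alone, not on how true the continuum model is.

This pair's own move of the gap, 0.2 kcal/mol, lies within the 0.7 kcal/mol that covers eight cases of ten; the 4-cyanophenyl member has the lower barrier in the gas phase and in the conductor-like model of acetonitrile alike: the order holds.

How often such an estimate holds was counted on some computed cases of the class; for further cases it may hold less often.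

The gas-phase barriers are better taken from ωB97M-V/def2-TZVP, which on the same geometries gives 22.8 kcal/mol for the 3-methoxyphenyl member and 20.0 kcal/mol for the 4-cyanophenyl member.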